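What can be read off the drawings before any energy is asked for? In the diene `CO/[CH:8]=[CH:1]/[CH:9]=[CH2:4]` a methoxy group sits on C8, and the other terminus, C4, is a plain methylene end. In the second molecule, `CN(C)C(=O)[CH:2]=[CH2:3]`, the dimethylamide group sits on C2, and C3 is again a methylene end. The product `CO[C@H:8]1[CH:1]=[CH:9][CH2:4][CH2:3][C@H:2]1C(=O)N(C)C` is a cyclohexene. C4-C3 forms and C8-C2 forms. C9-C1 rises to a double bond, while C4-C9 drops to a single bond, C1-C8 drops to a single bond, and C3-C2 drops to a single bond. At the transition state the reacting atoms form a ring of six atoms, in the endo shape, with the amide carbonyl s-cis to the C3-C2 double bond.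

How high would the climb be, judged from the drawings alone? The forecaster reasoned that the methoxy group feeds electron density into the diene and that the amide carbonyl pulls it out of the alkene. It reasoned that an amide pulls less strongly than an aldehyde or a nitrile would. The barrier was therefore expected to lie under that of an unactivated pair and over that of those stronger partners. For the reaction energy, the forecaster argued that two pi bonds are traded for two sigma bonds, so that a strongly negative value should result.

A barrier means nothing until its convention is fixed: barriers are counted from the separated molecules; unless something else is named they are given in electronic energy, in the gas phase, at ωB97M-V/def2-TZVP//B3LYP-D3(BJ)/def2-SVP. For this saddle point the calculation finds a 14.9 kcal/mol barrier in electronic energy above the separated molecules at ωB97M-V/def2-TZVP//B3LYP-D3(BJ)/def2-SVP in the gas phase. On that quantity, the blind forecast of 17.5 kcal/mol for the barrier in electronic energy above the separated molecules at ωB97M-V/def2-TZVP//B3LYP-D3(BJ)/def2-SVP in the gas phase lies 2.6 kcal/mol over the calculated value. The energy of the whole step comes out as a -42.0 kcal/mol reaction energy in electronic energy between the separate, relaxed molecules of the two sides at ωB97M-V/def2-TZVP//B3LYP-D3(BJ)/def2-SVP in the gas phase. The blind forecast of -37.0 kcal/mol for the reaction energy in electronic energy between the separate, relaxed molecules of the two sides at ωB97M-V/def2-TZVP//B3LYP-D3(BJ)/def2-SVP in the gas phase lies 5.0 kcal/mol over the calculated value.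

From where else can one count? The two partners form a complex on the way, and from it the same saddle point stands as an 18.4 kcal/mol barrier in electronic energy above the complex of the two partners at ωB97M-V/def2-TZVP//B3LYP-D3(BJ)/def2-SVP in the gas phase.

What do other levels make of the same geometries? Set side by side, the barrier in electronic energy above the separated molecules in the gas phase, always with the saddle point and the minima on both sides as optimised at B3LYP-D3(BJ)/def2-SVP, comes to 7.4 kcal/mol at B3LYP-D3(BJ)/def2-SVP, 12.4 kcal/mol at B3LYP-D3(BJ)/def2-TZVP, 14.0 kcal/mol at M06-2X/def2-TZVP, 15.4 kcal/mol at ωB97X-D/def2-TZVP and 14.9 kcal/mol at ωB97M-V/def2-TZVP. Against the geometry's own level, going from B3LYP-D3(BJ)/def2-SVP to B3LYP-D3(BJ)/def2-TZVP//B3LYP-D3(BJ)/def2-SVP, in electronic energy in the gas phase, raises the barrier, counted from the separated molecules, by 5.1 kcal/mol. Likewise, going from B3LYP-D3(BJ)/def2-SVP to M06-2X/def2-TZVP//B3LYP-D3(BJ)/def2-SVP, in electronic energy in the gas phase, raises the barrier, counted from the separated molecules, by 6.6 kcal/mol, and going from B3LYP-D3(BJ)/def2-SVP to ωB97X-D/def2-TZVP//B3LYP-D3(BJ)/def2-SVP, in electronic energy in the gas phase, raises the barrier, counted from the separated molecules, by 8.1 kcal/mol.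

What does a surrounding medium do? With the continuum switched on, going from the gas phase to a conductor-like polarizable continuum model of toluene at B3LYP-D3(BJ)/def2-SVP, in electronic energy, moves the barrier, counted from the separated molecules, by 0.8 kcal/mol, which counts as about the same. In the other medium, going from the gas phase to a conductor-like polarizable continuum model of acetonitrile at B3LYP-D3(BJ)/def2-SVP, in electronic energy, raises the barrier, counted from the separated molecules, by 1.5 kcal/mol.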